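`CC[S@@:5]([CH2:6][CH3:9])=[N:1]C(=O)c1cc(F)cc(F)c1`

Sulfur S5 carries two ethyl groups and a double bond to N1. One ethyl group is the reacting one: it is attached through C6, and its terminal carbon C9 bears H9. N1 carries a benzoyl group whose ring holds two fluorine atoms. The reaction as drawn is `CC[S@@:5]([CH2:6][CH3:9])=[N:1]C(=O)c1cc(F)cc(F)c1>>[CH2:9]=[CH2:6].CC[S:5][NH:1]C(=O)c1cc(F)cc(F)c1`. The step drawn here, read from left to right, is a syn elimination of a sulfilimine over five centres, the nitrogen taking the beta hydrogen, giving an alkene and a sulfenamide. In the drawing, H9-N1 forms, H9-C9 and C6-S5 break, S5-N1 drops to a single bond, and C9-C6 rises to a double bond.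

The forecaster pictured the nitrogen lone pair reaching toward H9 in a cyclic arrangement of S5, C6, C9, H9 and N1. It reasoned that the cost would come from bond reorganization. The forecaster argued that the benzoyl group would pull electron density from N1 into the carbonyl. That should make N1 a weaker internal base. The hydrogen transfer should then be less advanced, and the barrier should stand above that of an unsubstituted sulfur-nitrogen ylide. The remaining ethyl group on sulfur was thought to be a spectator. The forecaster reasoned that the new nitrogen-hydrogen and carbon-carbon pi bonds would roughly repay the broken carbon-sulfur and carbon-hydrogen bonds and the lost ylidic character. The electronic energy of reaction should therefore be close to thermoneutral and slightly uphill, and acyl conjugation in the reactant should contribute to that.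

For the energies that follow, unless something else is named, barriers are counted from the reactant at its lowest located minimum and given in electronic energy, in the gas phase, at ωB97M-V/def2-TZVP//B3LYP-D3(BJ)/def2-SVP. Bare electronic energy comes first, and the calculation finds a barrier of 37.4 kcal/mol above the reactant at its lowest located minimum, in electronic energy at ωB97M-V/def2-TZVP//B3LYP-D3(BJ)/def2-SVP in the gas phase. The blind forecast of 33.0 kcal/mol for the barrier in electronic energy above the reactant at its lowest located minimum at ωB97M-V/def2-TZVP//B3LYP-D3(BJ)/def2-SVP in the gas phase came out 4.4 kcal/mol too low.

Zero-point energy is the vibrational energy that every molecule retains in its lowest vibrational state. Including this term brings a barrier of 33.5 kcal/mol above the reactant at its lowest located minimum, in electronic energy with zero-point energy at ωB97M-V/def2-TZVP//B3LYP-D3(BJ)/def2-SVP in the gas phase. Enthalpy comes next, with a barrier of 33.3 kcal/mol above the reactant at its lowest located minimum, in enthalpy at ωB97M-V/def2-TZVP//B3LYP-D3(BJ)/def2-SVP in the gas phase. The step to free energy yields a barrier of 33.7 kcal/mol above the reactant at its lowest located minimum, in free energy (harmonic, 1 atm) at ωB97M-V/def2-TZVP//B3LYP-D3(BJ)/def2-SVP in the gas phase. The treatment of the low modes enters with a barrier of 33.7 kcal/mol above the reactant at its lowest located minimum, in free energy (low modes after Grimme, 1 atm) at ωB97M-V/def2-TZVP//B3LYP-D3(BJ)/def2-SVP in the gas phase. The standard state is the remaining choice, and here the calculation has a barrier of 33.7 kcal/mol above the reactant at its lowest located minimum, in free energy (harmonic, 1 M) at ωB97M-V/def2-TZVP//B3LYP-D3(BJ)/def2-SVP in the gas phase and a barrier of 33.7 kcal/mol above the reactant at its lowest located minimum, in free energy (low modes after Grimme, 1 M) at ωB97M-V/def2-TZVP//B3LYP-D3(BJ)/def2-SVP in the gas phase.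

The count can also begin elsewhere. The minimum at the reactant end of the path is a starting point of its own, and from it the calculation places a barrier of 35.3 kcal/mol above the minimum at the reactant end of the path, in electronic energy at ωB97M-V/def2-TZVP//B3LYP-D3(BJ)/def2-SVP in the gas phase.

Next comes the place where the step leads. The step has a reaction energy that comes to 1.3 kcal/mol between the minima at the two ends of the path, in electronic energy at ωB97M-V/def2-TZVP//B3LYP-D3(BJ)/def2-SVP in the gas phase. It also has a reaction energy that comes to -4.3 kcal/mol between the minima at the two ends of the path, in electronic energy at B3LYP-D3(BJ)/def2-SVP in the gas phase. The products show a reaction energy that comes to 7.3 kcal/mol between the separate, relaxed molecules of the two sides, in electronic energy at ωB97M-V/def2-TZVP//B3LYP-D3(BJ)/def2-SVP in the gas phase. The blind forecast of 3.0 kcal/mol for the reaction energy in electronic energy between the separate, relaxed molecules of the two sides at ωB97M-V/def2-TZVP//B3LYP-D3(BJ)/def2-SVP in the gas phase came out 4.3 kcal/mol too low.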